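Notes to self on `[H]/N=[CH:6]\[C:8](C)(C[N:2]=[O:9])[OH:4]>>[H]/N=[CH:6]\[N:2](C[C:8](C)=[O:4])[OH:9]`. Start with what the drawing shows. C8 is a carbinol carbon: it carries a methyl group, the hydroxyl group O4-H4, the imine carbon C6, and a methylene group that links it to the nitroso nitrogen N2. C6 is the carbon of an imine whose nitrogen bears a hydrogen. N2 is doubly bonded to O9 in the reactant `[H]/N=[CH:6]\[C:8](C)([OH:4])C[N:2]=[O:9]`. In the product `[H]/N=[CH:6]\[N:2]([OH:9])C[C:8](C)=[O:4]` the imine carbon stands on N2, O9 carries the former H4, and C8 is the carbon of a methyl ketone.

The bookkeeping: N2-C6 forms and O9-H4 forms. C8-C6 breaks and O4-H4 breaks. C8-O4 rises to a double bond, and N2-O9 drops to a single bond. The reacting atoms H4, O4, C8, C6, N2 and O9 form a ring of six atoms at the transition state.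

Now what a forecaster who saw only the structures made of this. The forecaster reasoned that cleaving a carbon-carbon single bond in a neutral molecule would be costly, and it thought the proton transfer inside the ring would add to the cost. The forecaster expected the proton to go first. It reasoned that moving H4 toward O9 would make N2 a stronger electrophile, and that alkoxide character on O4 would then push the carbon-carbon cleavage. On the proton itself, the forecaster expected the loss of O4-H4 to come before the making of O9-H4. The path was expected to run in two stages, with proton motion first and the heavy-atom change second. The transition state should then sit in the middle of the overall change.

Conventions before any numbers: unless something else is named, an energy here is an electronic energy at B3LYP-D3(BJ)/def2-SVP in the gas phase, and a barrier is counted from the minimum at the reactant end of the path. Also, by bond order is meant the Wiberg bond order in the IAO basis, by charge the IAO charge.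

Walking the path from the reactant end, the thing to check on the climb is where C6 stands between C8 and N2, and whether H4 still belongs to O4. The calculation finds that 27% into the stretch of the path in which the bonds change, the electronic energy at B3LYP-D3(BJ)/def2-SVP in the gas phase stands at 35.4 kcal/mol above the minimum at the reactant end of the path; N2-C6 is 1.96 Å long (bond order 0.33), O9-H4 is 1.83 Å long (0.08), C8-C6 is 1.89 Å long (0.58), O4-H4 is 0.98 Å long (0.78).

Where is the saddle point from here? The transition state lies at 35% of the stretch of the path in which the bonds change. Regarding its position, the blind forecast that the transition state would be central does not hold: judged by how far the bond changes have come, the transition state is early.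

How high is it? The top of the path corresponds to a 37.4 kcal/mol barrier in electronic energy above the minimum at the reactant end of the path at B3LYP-D3(BJ)/def2-SVP in the gas phase. A single-point energy on the same geometries gives a 45.0 kcal/mol barrier in electronic energy above the minimum at the reactant end of the path at ωB97M-V/def2-TZVP//B3LYP-D3(BJ)/def2-SVP in the gas phase. As to the height, the blind forecast of 34.0 kcal/mol for the barrier in electronic energy above the minimum at the reactant end of the path at B3LYP-D3(BJ)/def2-SVP in the gas phase came out 3.4 kcal/mol too low.

Next question: which of the four bonds moves when? For the carbon shift against the proton, along the path C8-C6 changes before O4-H4, and along the path N2-C6 changes before O9-H4. The blind forecast that the proton would go first therefore does not hold. The midpoints of the two proton bonds can be set side by side: O9-H4 is half changed at 73% of the stretch of the path in which the bonds change, and O4-H4 is half changed at 74% of that stretch. Concerning the sequence of the two bonds to H4, the blind forecast that O4-H4 would change before O9-H4 along the path does not hold: along the path O9-H4 and O4-H4 change together. The forecast that the path would run in two stages does not hold: along the path the bonds change in one stage.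

Finally, look at the product end: is H4 settled on O9, and where does C6 stand relative to C8 and N2? In the computed path, 99% into the stretch of the path in which the bonds change, the electronic energy at B3LYP-D3(BJ)/def2-SVP in the gas phase stands at 12.2 kcal/mol below the minimum at the reactant end of the path; N2-C6 is 1.43 Å long (bond order 1.05), O9-H4 is 0.99 Å long (0.77), C8-C6 is 2.58 Å long (0.02), O4-H4 is 1.75 Å long (0.10).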